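`FC(F)(F)[C:4]1=[C:7](C(F)(F)F)[C@:1]2(C3CC3)O[C@H:2]1[CH:6]=[CH:5]2>>FC(F)(F)[c:4]1[c:7](C(F)(F)F)[c:1](C2CC2)o[cH:2]1.[CH:5]#[CH:6]`

`Fc1cccc([C@:1]23O[C@H:2]([CH:6]=[CH:5]2)[C:4](C(F)(F)F)=[C:7]3C(F)(F)F)c1>>Fc1cccc(-[c:1]2o[cH:2][c:4](C(F)(F)F)[c:7]2C(F)(F)F)c1.[CH:5]#[CH:6]`

The two reactions shown share their class: either one, taken from left to right as drawn, is a retro-Diels-Alder loss of an alkyne from a 7-oxanorbornadiene to a furan.

The single change between the two structures is the group on C1: the cyclopropyl member carries a cyclopropyl ring there, and the 3-fluorophenyl member a 3-fluorophenyl ring. On the left-hand side of each reaction stands one bicyclic molecule. Its two bridgehead carbons, C1 and C2, are joined by three bridges: the ring oxygen, the C7=C4 unit with a trifluoromethyl group on each carbon, and the C5=C6 unit with a hydrogen on each carbon. C2 bears a hydrogen where C1 bears the varied group. On the right-hand side stand two molecules: a furan, whose five-membered ring consists of the oxygen, C1, C7, C4 and C2, and the alkyne ethyne, made up of C5 and C6. For both members, the same two bonds are gone, C1-C5 and C2-C6, and no bond joins two atoms that were unconnected on the left-hand side. In the furan as drawn with alternating bonds, C1-C7 and C4-C2 rise to double bonds and C7-C4 drops to a single bond. C6-C5 rises to a triple bond. The varied group sits directly on C1, an atom whose bonds change, on both sides of the reaction: on a bridgehead carbon at the left and on the furan carbon between the oxygen and C7 at the right. In the 3-fluorophenyl member, the fluorine stands on the phenyl ring, meta to the bond to C1.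

Lower means more negative or less positive, and a lower member is named only where the two differ by more than 1.0 kcal/mol; a reaction energy is, for both members, the difference between the separate, relaxed molecules of the two sides, left-hand side subtracted from right-hand side; structures are not part of the comparison: reactants and products are those optimised at B3LYP-D3(BJ)/def2-SVP for both levels; gas phase and electronic energy are common to the four reaction energies.

At B3LYP-D3(BJ)/def2-SVP the cyclopropyl member shows a reaction energy of 13.4 kcal/mol, the 3-fluorophenyl member one of 12.1 kcal/mol: the 3-fluorophenyl member is lower in reaction energy by 1.3 kcal/mol.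

For the reaction energy at ωB97M-V/def2-TZVP the calculation returns 14.7 kcal/mol for the cyclopropyl member and 14.6 kcal/mol for the 3-fluorophenyl member: a difference of 0.1 kcal/mol, too close to call.

The 3-fluorophenyl member's reaction energy less the cyclopropyl member's equals the energy of an exchange on paper, in which the 3-fluorophenyl member's reaction runs forwards and the cyclopropyl member's backwards.

As the level changes, the cyclopropyl member's reaction energy shifts by +1.3 kcal/mol, the 3-fluorophenyl member's by +2.5 kcal/mol; the difference between the two changes by 1.2 kcal/mol, from -1.3 kcal/mol to -0.1 kcal/mol.

For 202 pairs from 157 reactions of the class, one reaction energy shifts by 1.8 kcal/mol and a pair's difference by 0.4 kcal/mol (median sizes); in eight pairs out of ten the difference changes by 1.2 kcal/mol at most; 108 pairs can be ranked at B3LYP-D3(BJ)/def2-SVP, and at ωB97M-V/def2-TZVP the ranking is unchanged in 98, reversed in none and lost, as too close, in 10; this pair is part of that count.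

On a further pair from this class, the difference at ωB97M-V/def2-TZVP can be put equal to the one at B3LYP-D3(BJ)/def2-SVP, a rule that is off by 1.2 kcal/mol or less eight times out of ten; the lower member stays the lower in 98 of 108 pairs that can be ranked; the 0.4 kcal/mol of a difference compares with 1.8 kcal/mol for a reaction energy on its own: at least double; whether either level is right in itself, these counts do not say.

In this pair the difference changes by 1.2 kcal/mol, within the rule's 1.2 kcal/mol; and a ranking is possible at B3LYP-D3(BJ)/def2-SVP (the 3-fluorophenyl member lower) but not at ωB97M-V/def2-TZVP.

How often such an estimate holds was counted on some computed cases of the class; for further cases it may hold less often.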